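`C[S@@:8]([CH2:5][CH:9]=[CH2:2])=[N:1]C(=O)c1ccc(C(F)(F)F)cc1`

The drawing comes first, and it puts a methyl group and an allyl chain on sulfur S8 and a para-trifluoromethylbenzoyl group on nitrogen N1: `C[S@@:8]([CH2:5][CH:9]=[CH2:2])=[N:1]C(=O)c1ccc(C(F)(F)F)cc1>>C[S:8][N:1](C(=O)c1ccc(C(F)(F)F)cc1)[CH2:2][CH:9]=[CH2:5]`.

The step drawn here, read from left to right, is a [2,3] rearrangement of an allyl sulfilimine to an N-allyl sulfenamide.

On the left stands the allyl sulfilimine. S8 has three neighbours: the methyl carbon, C5 and N1. The sulfur-nitrogen link is drawn as a double bond, and the drawing shows no formal charges. It also gives S8 a defined configuration, and the right-hand structure carries no such mark at sulfur. C5 is a methylene carbon bonded to S8 and C9. C9 carries one hydrogen and is double-bonded to C2, the methylene end of the chain. N1 has two neighbours on this side: S8 and the carbonyl carbon.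

On the right stands the N-allyl sulfenamide. S8 now has two neighbours, the methyl carbon and N1, and the sulfur-nitrogen link is drawn as a single bond. N1 has three neighbours: S8, the carbonyl carbon and C2. C2 is now a methylene carbon bonded to N1 and C9, and C5 is the methylene end of the chain.

The new bond on the product side is C2-N1, between the nitrogen and the former alkene end of the chain. C5-S8 breaks, and the chain is gone from sulfur. Within the chain, C2-C9 drops to a single bond and C9-C5 rises to a double bond.

All energies are electronic energies in the gas phase; reaction energies are differences between the reactant and the product, each at its lowest located minimum; the geometries come from B3LYP-D3(BJ)/def2-SVP and stay the same at both levels.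

The reaction energy of this step is -20.9 kcal/mol at B3LYP-D3(BJ)/def2-SVP, -13.1 kcal/mol at B3LYP-D3(BJ)/def2-TZVP, a shift of +7.8 kcal/mol.

For this class (70 counted steps), the median shift is +8.7 kcal/mol and eight of ten fall between +7.9 kcal/mol and +9.6 kcal/mol; among those counted, this step lies under that span.

As to a further step of the class, the estimate of the reaction energy at B3LYP-D3(BJ)/def2-TZVP is the value at B3LYP-D3(BJ)/def2-SVP plus 8.7 kcal/mol, usually to within 0.9 kcal/mol (how far that span reaches from its median); that margin is on the change of level alone.

On this step: -20.9 kcal/mol plus 8.7 kcal/mol gives -12.2 kcal/mol, against -13.1 kcal/mol at B3LYP-D3(BJ)/def2-TZVP; the two values lie 0.9 kcal/mol apart, inside the margin; the rule aside, 7.8 kcal/mol separates the value at B3LYP-D3(BJ)/def2-SVP from the value at B3LYP-D3(BJ)/def2-TZVP; since the margin is the span's longer side, a step beyond the end nearer the median can still lie inside it.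

How often such an estimate holds was counted on some computed cases of the class; for further cases it may hold less often.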